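`FC(F)(F)[C:1]([CH:4]=[CH2:8])=[CH2:9].C/[CH:2]=[CH:5]/C=O`

One group changes between our two reactions, the group on C1 of the diene: trifluoromethyl in one member, methoxy in the other. Let us put both on the board. The trifluoromethyl reaction in full reads `FC(F)(F)[C:1]([CH:4]=[CH2:8])=[CH2:9].C/[CH:2]=[CH:5]/C=O>>C[C@@H:2]1[CH2:8][CH:4]=[C:1](C(F)(F)F)[CH2:9][C@H:5]1C=O`, and the methoxy diene that takes its place is `C=CC(=C)OC`. The dienophile is `C/C=C/C=O` in each.

Now we mark what the drawing demands. C8-C2 forms and C9-C5 forms, and a ring of six atoms closes in the product. In that product C4-C1 rises to a double bond, C1-C9 drops to a single bond, C8-C4 drops to a single bond and C2-C5 drops to a single bond. Neither new bond ends on C1, and the varied group sits right next to C9, one of the two diene atoms that gains a bond.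

That leaves us with some open questions. How high is the barrier in each member? How long is each new bond at the transition state? How evenly do the two bonds change?

We start with the energies, and the level is ωB97M-V/def2-TZVP//B3LYP-D3(BJ)/def2-SVP in the gas phase, the energies are given in electronic energy and a barrier is counted from the separated molecules, unless something else is named. In the computed energies, going from the methoxy member to the trifluoromethyl member lowers the barrier in electronic energy above the separated molecules at ωB97M-V/def2-TZVP//B3LYP-D3(BJ)/def2-SVP in the gas phase by 5.0 kcal/mol, from 22.3 kcal/mol to 17.3 kcal/mol.

Let us turn to the two transition states and take the bonds one at a time. The group stands next to C9, and the bond to ask about now is C9-C5. In the optimised structures, C9-C5 at the transition state of the methoxy member, 2.49 Å, is longer than that bond at the transition state of the trifluoromethyl member, 2.41 Å. Then we move to the other end of the diene and to C8-C2. There, C8-C2 at the transition state of the trifluoromethyl member, 2.12 Å, is longer than that bond at the transition state of the methoxy member, 2.01 Å.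

We can also read along each structure on its own: C8-C2 at the transition state of the methoxy member, 2.01 Å, is shorter than C9-C5, 2.49 Å, and C9-C5 at the transition state of the trifluoromethyl member, 2.41 Å, is longer than C8-C2, 2.12 Å.

How far have the bonds come in terms of bond order? Here the bond orders are of Wiberg's kind, in the IAO basis, at B3LYP-D3(BJ)/def2-SVP. C8-C2 is further along than C9-C5 at the transition state of the methoxy member. Looking at the pair of forming bonds, the mean share of their change in bond order that the two forming bonds have made at the transition state of the methoxy member, 39%, and that at the transition state of the trifluoromethyl member, 35%, are about the same. Along the path as a whole, the transition state is early in both members.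

And how evenly do the two bonds change? As computed, the synchronicity at the transition state of the trifluoromethyl member, 0.81, is larger than that at the transition state of the methoxy member, 0.70.

Where does the step end? For the drawn products, the reaction energy in electronic energy between the separate, relaxed molecules of the two sides at ωB97M-V/def2-TZVP//B3LYP-D3(BJ)/def2-SVP in the gas phase for the methoxy member, -42.4 kcal/mol, is higher than that for the trifluoromethyl member, -46.0 kcal/mol.

Let us also write up the method behind the geometries: the barrier in electronic energy above the separated molecules at B3LYP-D3(BJ)/def2-SVP in the gas phase for the methoxy member, 15.0 kcal/mol, is higher than that for the trifluoromethyl member, 9.9 kcal/mol.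

Does the barrier go along with the C9-C5 distance at the transition state here?

In this pair the lower barrier in electronic energy above the separated molecules at ωB97M-V/def2-TZVP//B3LYP-D3(BJ)/def2-SVP in the gas phase goes with the shorter C9-C5 distance at the transition state.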